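The methylthio member: `O=C1CC[N+:1](=[CH2:9])[N-:8]1.CS[C:3]#[C:6]C>>CS[C:3]1=[C:6](C)[N:8]2C(=O)CC[N:1]2[CH2:9]1`
The ethyl member: `O=C1CC[N+:1](=[CH2:9])[N-:8]1.CC[C:3]#[C:6]C>>CC[C:3]1=[C:6](C)[N:8]2C(=O)CC[N:1]2[CH2:9]1`

As drawn, from left to right, either reaction is a 1,3-dipolar cycloaddition of an azomethine imine to an alkyne.

Same in both: the azomethine imine, and the methyl group on the alkyne. The azomethine imine is a five-membered ring, neutral overall, holding two adjacent nitrogens and a carbonyl group, with an exocyclic methylene on the cationic nitrogen. In labels: N1 carries the formal plus charge and is double-bonded to the methylene carbon C9; N8 carries the formal minus charge and sits next to the carbonyl carbon. The alkyne has its triple bond between C3 and C6, and C6 bears the methyl group. In both reactions two bonds form, C9-C3 and N8-C6; no bond breaks as drawn. C9-N1 drops to a single bond, C3-C6 is a double bond in the product, and the formal charges are gone. The one changed group sits on C3, an atom that gains a bond: in the methylthio member it is a methylthio group, attached through sulfur, and in the ethyl member an ethyl group, attached through its methylene carbon. Each product is a neutral bicycle: two five-membered rings sharing a nitrogen-nitrogen bond. One ring keeps the carbonyl group; the other holds the carbon-carbon double bond, with the changed group on one alkene carbon and the methyl group on the other.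

Two barriers that lie 1.0 kcal/mol or less apart count as too close to call; both members' barriers are counted from the separated molecules; every barrier below is computed at B3LYP-D3(BJ)/def2-SVP in the gas phase; both kinds of energy are computed on one set of geometries, optimised at B3LYP-D3(BJ)/def2-SVP, with the harmonic frequencies from there; to get the zero-point-corrected energy, the harmonic vibrations' zero-point energy is added to the electronic energy.

The methylthio member's barrier stands at 2.8 kcal/mol and the ethyl member's at 6.1 kcal/mol in electronic energy; between the two lies a gap of 3.3 kcal/mol, the methylthio member being the lower.

For the methylthio member the barrier in the zero-point-corrected energy is 4.1 kcal/mol, for the ethyl member it is 7.4 kcal/mol; the gap is 3.3 kcal/mol, and the lower barrier is the methylthio member's.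

Going from electronic energy to the zero-point-corrected energy, the barrier of the methylthio member moves by +1.3 kcal/mol, that of the ethyl member by +1.3 kcal/mol; the gap, the ethyl member's barrier less the methylthio member's, stays at +3.3 kcal/mol: unchanged to the tenth.

Taking the counted pairs of the class together, 99 pairs of 121 reactions, 1.0 kcal/mol is the median size of a barrier's move and 0.2 kcal/mol that of a gap's; eight of ten gaps move by 0.3 kcal/mol or less; among the 71 pairs with a called gap in electronic energy the order is the same in the zero-point-corrected energy for 70, the other way round for none and too close to call for 1; the count takes in this pair too.

When a further pair of the class is taken up, the gap in electronic energy stands for the gap in the zero-point-corrected energy, give or take 0.3 kcal/mol in eight cases of ten; a barrier by itself moves by 1.0 kcal/mol in the median, at least twice as far as a gap (0.2 kcal/mol); what is counted is what the change of the kind of energy does to a pair's gap, not the error of the harmonic treatment.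

Worked on this pair: a move of 0.0 kcal/mol, within the allowance of 0.3 kcal/mol; the methylthio member has the lower barrier in electronic energy and in the zero-point-corrected energy alike: the order holds.

How often such an estimate holds was counted on some computed cases of the class; for further cases it may hold less often.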